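The bonds to make and break in `C[N:10]1[CH2:8][CH:6]=[C:4](C(=O)C(F)(F)F)[CH2:7]1>>C[n:10]1[cH:8][cH:6][c:4](C(=O)C(F)(F)F)[cH:7]1.[H][H]` are these: H8-H7 has to form, while H8-C8 and C7-H7 have to break. The step drawn here, read from left to right, is a loss of dihydrogen from a five-membered ring (a 1,4-elimination across the ring). Notes on the reactant, `C[N:10]1[CH2:8][CH:6]=[C:4](C(=O)C(F)(F)F)[CH2:7]1`, for later me. It has one ring of five atoms, running N10, C8, C6, C4, C7 and closing from C7 back to N10. N10 is an amine nitrogen that carries a methyl group and the two ring carbons C8 and C7, and it bears no formal charge. C8 and C7 are both methylene carbons. H8 is one of the pair of hydrogens on C8, and H7 is one of the pair on C7; the other hydrogen of each pair stays where it is. Between these two carbons lies the one ring double bond, C6-C4. C6 carries a single hydrogen. C4 carries no hydrogen; its substituent is a trifluoroacetyl group, whose carbonyl carbon is bonded to C4 and also bears a trifluoromethyl group. The bonds inside that group and the methyl group on N10 are absent from the list of changes. In the product `C[n:10]1[cH:8][cH:6][c:4](C(=O)C(F)(F)F)[cH:7]1`, a pyrrole, C8-C6 rises to a double bond, C4-C7 rises to a double bond, and C6-C4 drops to a single bond. C8 and C7 now bear one hydrogen each, as C6 does, and H8 and H7 leave as `[H][H]`. Geometries from B3LYP-D3(BJ)/def2-SVP; on them electronic energies in the gas phase, barriers from the reactant at its lowest located minimum. Between B3LYP-D3(BJ)/def2-SVP and B3LYP-D3(BJ)/def2-TZVP this step's barrier moves by +0.9 kcal/mol: from 44.5 kcal/mol to 45.4 kcal/mol. Of its class 149 steps are computed alike: for them that move has a median of +0.9 kcal/mol, and eight of ten lie between +0.3 kcal/mol and +1.7 kcal/mol: this step lies inside that span. In eight of ten or more of these steps the class's median, added to the barrier at B3LYP-D3(BJ)/def2-SVP, gave the barrier at B3LYP-D3(BJ)/def2-TZVP to within 0.8 kcal/mol: on a next step of the class computed alike allow for that much. For this step too the sum came within the allowance: 45.4 kcal/mol, 0.0 kcal/mol from its barrier at B3LYP-D3(BJ)/def2-TZVP.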